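The forecaster could see two drawn structures, the list of bonds that change, and the method to be applied; it could see no geometry, no energy and no bond order. The step is `C/C=[C:5](N)\[C:2](=[CH:9]\C)[NH2:7]>>C/C=[C:5](/N)[CH:9](C)[C-:2]=[NH2+:7]`. In the reactant `C/C=[C:5](N)\[C:2](=[CH:9]\C)[NH2:7]`, C5 is a substituent on C2, and C2 is joined to C9 by a drawn double bond. C5 carries an amino group and one end of a further double bond, C2 carries the amino nitrogen N7, and C9 carries a methyl group and a hydrogen. In the product `C/C=[C:5](/N)[CH:9](C)[C-:2]=[NH2+:7]`, C5 is attached to C9, which has four single bonds, while C2 keeps only two neighbours, C9 and N7, and is drawn with a negative formal charge next to a positive N7. So C5-C9 forms and C5-C2 breaks, and the three carbons C5, C2 and C9 make up a three-membered ring at the transition state.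

The forecaster reasoned that the step sacrifices a carbon-carbon pi bond and would return only a lone pair on C2 and partial donation from N7. It therefore expected the product to lie high above the reactant. The forecaster assumed that the reverse shift would need almost no activation, so that the forward barrier should sit only slightly above the reaction energy. On position, the forecaster argued that such a costly step should have a late transition state. For the geometry, the forecaster pictured C5 bridging C2 and C9 with both partial bonds stretched, and it expected C5-C9 to be the shorter of the two.

The geometry comes before the energies. The calculation places the start of the migration at C5-C2 measuring 1.49 Å at the reactant end of the path. At the other end it gives C5-C9 measuring 1.52 Å at the product end of the path. Between these limits the saddle point has 1.76 Å for C5-C9 and 1.70 Å for C5-C2 at the transition state, and the motion across it is characterised by a single imaginary frequency of 492i cm-1. Within that mode, of the stretching of the two forming and breaking bonds in the imaginary mode, C5-C9 makes up 48%, and of the stretching of the two forming and breaking bonds in the imaginary mode, C5-C2 makes up 52%.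

How far each bond has changed needs a definition: by bond order is meant the Wiberg bond order in the IAO basis, by charge the IAO charge, at B3LYP-D3(BJ)/def2-SVP. On this scale the calculation gives a C5-C9 bond order of 0.58 at the transition state and a C5-C2 bond order of 0.64. Expressed as progress, C5-C9 has covered 59% of the way to its product bond order, whereas C5-C2 has covered 37% of the way to its product bond order. For the pair as a whole, the two forming and breaking bonds have made 48% of their change in bond order on average, and the calculation assigns a synchronicity of 0.77 at the transition state. The two bonds that stay in place respond as well, with a C2-N7 bond order of 1.23 at the transition state and a C2-C9 bond order of 1.27. The charges locate the electron shift among the three ring carbons. The calculation starts from C2 with a charge of 0.09 e at the reactant end of the path and C9 with a charge of -0.20 e. At the saddle point it finds C2 with a charge of -0.14 e at the transition state and C9 with a charge of -0.06 e. The migrating carbon goes from C5 with a charge of 0.09 e at the reactant end of the path to C5 with a charge of 0.15 e at the transition state. As for the course of the path, along the path the bonds change in one stage.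

The energies need a convention: unless something else is named, an energy here is an electronic energy at ωB97M-V/def2-TZVP on geometries from B3LYP-D3(BJ)/def2-SVP in the gas phase, and a barrier is counted from the minimum at the reactant end of the path. For the two minima the calculation gives a reaction energy of 31.9 kcal/mol in electronic energy between the minima at the two ends of the path at ωB97M-V/def2-TZVP//B3LYP-D3(BJ)/def2-SVP in the gas phase. For the climb to the three-membered ring it gives a barrier of 65.2 kcal/mol in electronic energy above the minimum at the reactant end of the path at ωB97M-V/def2-TZVP//B3LYP-D3(BJ)/def2-SVP in the gas phase. At this level the barrier lies further above the reaction energy than forecast, so the reverse shift needs more activation than the forecaster assumed.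

The guesses can now be taken one at a time. On the height of the climb, the blind forecast of 58.0 kcal/mol for the barrier in electronic energy above the minimum at the reactant end of the path at ωB97M-V/def2-TZVP//B3LYP-D3(BJ)/def2-SVP in the gas phase came out 7.2 kcal/mol too low. On where the saddle point lies along the path, the blind forecast that the transition state would be late does not hold: the transition state is central. On the new bond, the blind forecast of 1.82 Å for C5-C9 at the transition state came out 0.06 Å too long, which counts as a hit. On the old bond, the forecast of 1.98 Å for C5-C2 came out 0.28 Å too long. The guess that C5-C9 would be the shorter of the two partial bonds does not hold: it is the longer.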